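The forecaster thought at once of the weak nitrogen-oxygen bond in the ring. Here is the drawing it looked at: `O=[c:4]1[o:5][n:6][c:3](-[c:8]2cccc(Cc3ccccc3)c2)[o:9]1>>O=[C:4]=[O:5].c1ccc(Cc2ccc[c:8]([N:6]=[C:3]=[O:9])c2)cc1`. The step drawn here, read from left to right, is a loss of carbon dioxide from a dioxazolone to an isocyanate (the Lossen type).

Take the drawing apart with me. What do you have on the left? A five-membered ring of C3, N6, O5, C4 and O9, with a carbonyl oxygen on C4 and a benzyl-substituted aryl group attached to C3 through C8. Which bonds have to change? C8-C3 breaks and C8-N6 forms, so the aryl group moves over to the neighbouring nitrogen. N6-O5 and C4-O9 break as well, so C4 leaves with O5 and its carbonyl oxygen as carbon dioxide, while N6, C3 and O9 stay on the aryl group as the isocyanate.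

How did the forecaster get from there to its guesses? The forecaster reasoned that N6-O5 would stretch substantially and leave nitrogen electron-deficient. The aryl group should then slide across from C3 to N6, with its pi system bridging the two atoms. The forecaster judged that a migration of this kind should cost somewhat less than simple cleavage of the nitrogen-oxygen bond alone. From there it inferred its barrier. At the transition state N6-O5 should be elongated but unbroken. C8-N6 should still be long, with the aryl group bridging and its transfer incomplete. The forecaster reasoned that one bond would be far along while the others were only beginning, and that the transition state would therefore be central overall.

Now the calculation. It locates a saddle point with a single imaginary frequency of 431i cm-1. What becomes of the bond to nitrogen? The path ends with C8-N6 at 1.39 Å at the product end of the path. The optimised structure of the transition state has C8-N6 at 2.14 Å at the transition state. The forecast of 2.15 Å for C8-N6 came out 0.01 Å too long, which counts as a hit.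

And the bond that breaks at nitrogen? Here the calculation has N6-O5 at 1.41 Å at the reactant end of the path and N6-O5 at 1.95 Å at the transition state. The forecast of 1.85 Å for N6-O5 came out 0.10 Å too short, which counts as a hit. On the other side of the ring you find C4-O9 at 1.38 Å at the reactant end of the path and C4-O9 at 2.08 Å at the transition state. At the aryl group the computed values are C8-C3 at 1.46 Å at the reactant end of the path and C8-C3 at 1.53 Å at the transition state. Which bonds carry the imaginary mode? Of the stretching of the four forming and breaking bonds in the imaginary mode, N6-O5 makes up 42%, and of the stretching of the four forming and breaking bonds in the imaginary mode, C4-O9 makes up 37%.

What does all this cost? What follows is electronic energy at B3LYP-D3(BJ)/def2-SVP in the gas phase wherever nothing else is named, with each barrier counted from the reactant at its lowest located minimum. The step as a whole comes with a -40.8 kcal/mol reaction energy in electronic energy between the separate, relaxed molecules of the two sides at B3LYP-D3(BJ)/def2-SVP in the gas phase. For the climb to the transition state, the calculation gives a barrier in electronic energy above the reactant at its lowest located minimum at B3LYP-D3(BJ)/def2-SVP in the gas phase that comes to 42.0 kcal/mol. The blind forecast of 30.0 kcal/mol for the barrier in electronic energy above the reactant at its lowest located minimum at B3LYP-D3(BJ)/def2-SVP in the gas phase came out 12.0 kcal/mol too low.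

That leaves the look of the transition state. How far has each bond come? In this last part, by bond order is meant the Wiberg bond order in the IAO basis, by charge the IAO charge. Look at the two ring oxygens to begin with: you have O9 with a charge of -0.30 e at the reactant end of the path and O9 with a charge of -0.46 e at the transition state, and beside them O5 with a charge of -0.21 e at the reactant end of the path and O5 with a charge of -0.31 e at the transition state. Along the path the bonds change in one stage, and along the path N6-O5 changes before C8-N6. Now the bonds one by one. C8-N6 stands at 16% of its change in bond order at the transition state, and C8-C3 stands at 21% of its change in bond order. N6-O5 stands at 66% of its change in bond order, and C4-O9 stands at 77% of its change in bond order. The guess that only one bond would be far along does not hold, since both of these are. The four forming and breaking bonds have made 45% of their change in bond order on average, with a synchronicity of 0.61 at the transition state. The blind forecast that the transition state would be central holds: the saddle point is central.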